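`C[CH:1](C)[C:7](C)(C)[C:4](N)=O`

Both reactants are built alike: C7 carries two methyl groups and is bonded to C1 and to the carbonyl carbon C4, and C1 carries two methyl groups and the hydrogen H1. The two differ at C4 alone: in the amino member `C[CH:1](C)[C:7](C)(C)[C:4](N)=O` it carries an amino group, and in the hydrogen member `C[CH:1](C)[C:7](C)(C)[CH:4]=O` it carries a hydrogen. The varied group therefore sits directly on a reacting atom. In the step, H1 moves from C1 to C4: C4-H1 forms, C1-H1 breaks, C7-C4 breaks, and C7-C1 rises to a double bond. The reacting atoms form a ring of four atoms at the transition state. The products are the alkene `CC(C)=C(C)C` and a one-carbon fragment, `NC=O` from the amino member and `C=O` from the hydrogen member.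

The forecaster pictured C4 as an acceptor that would take up H1. An aldehyde carbon should be a good acceptor, with its strongly polarised carbonyl. An amide carbon should be a poor one, since the amino lone pair would already donate into the carbonyl. Bending C4 out of its plane should also cost the amino member energy that the hydrogen member would be spared. The forecaster expected the hydrogen member to have the lower barrier, and it judged that the ring of four atoms would dominate both transition states and limit the gap between them.

The level is ωB97M-V/def2-TZVP//B3LYP-D3(BJ)/def2-SVP in the gas phase and the energies are given in electronic energy, unless something else is named; a barrier is counted from the minimum at the reactant end of the path. As to the order of the two members, the blind forecast that the hydrogen member would have the lower barrier holds: the barrier in electronic energy above the minimum at the reactant end of the path at ωB97M-V/def2-TZVP//B3LYP-D3(BJ)/def2-SVP in the gas phase for the amino member, 95.7 kcal/mol, is higher than that for the hydrogen member, 69.1 kcal/mol. Next, the size of the gap: the blind forecast of 4.0 kcal/mol for the gap by which the hydrogen member would lie below the other, both barriers taken in electronic energy above the minimum at the reactant end of the path at ωB97M-V/def2-TZVP//B3LYP-D3(BJ)/def2-SVP in the gas phase, came out 22.6 kcal/mol too small. In the calculation, the barrier in electronic energy above the minimum at the reactant end of the path at ωB97M-V/def2-TZVP//B3LYP-D3(BJ)/def2-SVP in the gas phase of the amino member lies 26.6 kcal/mol above that of the hydrogen member.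

The transition states can now be taken bond by bond. By bond order is meant the Wiberg bond order in the IAO basis, by charge the IAO charge, at B3LYP-D3(BJ)/def2-SVP. C4 carries the varied group, and C7-C4 and C4-H1 both end on it. For C7-C4 in the optimised structures, C7-C4 at the transition state of the amino member, 1.78 Å, is longer than that bond at the transition state of the hydrogen member, 1.69 Å. The bond that H1 forms to C4 comes next, along with the moving hydrogen and the atom that it leaves: the two members are about the same in the C4-H1 distance, the charge on H1 and the charge on C1, all at the transition state. For the bond that H1 leaves, C1-H1 at the transition state of the amino member, 1.63 Å, is shorter than that bond at the transition state of the hydrogen member, 1.73 Å. Within each member, the bonds can be set against one another. At the transition state of the hydrogen member, C4-H1 is further along than C7-C4, and at the transition state of the hydrogen member, C1-H1 is further along than C7-C4. At the transition state of the amino member, C4-H1 is further along than C7-C4, and C1-H1 is further along than C7-C4 at the transition state of the amino member. Along the path, the transition state is central in both members. On C4, the atom that bears the group, the charge on C4 at the transition state of the hydrogen member, 0.10 e, is more negative than that at the transition state of the amino member, 0.33 e. At the other end of C7-C4, the charge on C7 at the transition state of the hydrogen member, -0.01 e, is more positive than that at the transition state of the amino member, -0.06 e. For the whole step, the calculation finds that the reaction energy in electronic energy between the minima at the two ends of the path at ωB97M-V/def2-TZVP//B3LYP-D3(BJ)/def2-SVP in the gas phase for the hydrogen member, 27.5 kcal/mol, is higher than that for the amino member, 23.4 kcal/mol.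

Does the C7-C4 distance at the transition state go along with the barrier in this pair?

In this pair the lower barrier in electronic energy above the minimum at the reactant end of the path at ωB97M-V/def2-TZVP//B3LYP-D3(BJ)/def2-SVP in the gas phase goes with the shorter C7-C4 distance at the transition state.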